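Here is the structure you asked about: `c1cc2[n:2](ncc2c(c1)S(C1CC1)(=O)=O)[C@@H:6](CC1CCOCC1)[C:5]([NH:8][c:7]1[cH:4]cc(C)nn1)=[O:1]`. You wanted to know how much energy one turn of its amide takes. Start at the methyl on the ring with two neighbouring nitrogens, walk around that ring through C4 to C7, and step off onto N8, which carries H8. N8 is bonded to the carbonyl carbon C5, which holds O1, and C5 leads on to C6. That last carbon carries a tetrahydropyranylmethyl arm and, through N2, a fused pyrazole whose benzene ring bears a cyclopropyl sulfone. The moving part is C5-N8. The motion is a turn about the bond from carbon to nitrogen in an N-aryl amide. The side of O1 is held by C7 in the first minimum and by H8 in the second minimum. OrbMol v2 (a neural network potential) provided the geometries and energies.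

The forecaster, given only the drawing, read the start as the ordinary amide, with H8 anti to O1 and the diazine ring lying flat and conjugated with N8. H8 also sat near a ring nitrogen of the fused pyrazole on C6, a hydrogen bond that promised to make the start especially stable. At the end that bond was gone and the diazine ring was pushed against the crowded C6, so it had to twist and give up conjugation, which suggested a fairly large gap for a gas-phase secondary amide. The barrier seemed reduced from that of a simple amide, as the electron-poor diazine already drew on the nitrogen lone pair and left less carbonyl resonance to break. Against this, the saddle lost the hydrogen bond and the flat ring conjugation while C6 stayed crowded. At the saddle, the forecaster reasoned, C5-N8 gave up its partial double bond as the nitrogen pyramidalised, and the bond stretched.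

Barriers start from the starting minimum, as gas-phase electronic energy, save where noted. The computation returns a 17.0 kcal/mol barrier in electronic energy. The barrier rests on a single starting conformer. The guess of 17.0 kcal/mol for the barrier in electronic energy met the computed value. Beside that figure stands 16.2 kcal/mol as the free energy of activation at 298 K (low modes treated after Grimme), and the same run also finds a barrier of 11.2 kcal/mol in electronic energy for the way back.

Next, compare the two ends. Counted from the start, the final form is 5.8 kcal/mol higher in electronic energy. In free energy at 298 K the end lies at 6.4 kcal/mol against the start. On the end minus the start in electronic energy the forecaster said 6.5 kcal/mol, which is 0.7 kcal/mol too high.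

Now look at the atoms around the axis. C5-N8 is 1.36 Å in the first minimum, 1.45 Å in the transition state and 1.37 Å in the second minimum. The guess for the axis at the saddle point, 1.44 Å, turned out 0.01 Å too short. The potential imitates ωB97M-V with def2-TZVPD. C5-O1 is 1.21 Å in the first minimum, 1.19 Å at the saddle and 1.21 Å in the second minimum. Two torsions follow the swing of the carbonyl. At the transition state the torsion O1-C5-N8-H8 comes to 90°; it is about -175° in the first minimum and about -20° in the second minimum. At the transition state the torsion O1-C5-N8-C7 comes to -56°; it is about -10° in the first minimum and about 175° in the second minimum. At the transition state the distance H8···N2 stands at 3.8 Å; it is 2.3 Å in the first minimum and 3.8 Å in the second minimum. The twist about C7-N8 (zero when flat) is about 10° in the first minimum, about 25° at the saddle point and about 70° in the second minimum. A turn about C7-N8 comes with the motion. The group joined through C5-C6 turns as well. At the transition state the angle sum at N8 comes to about 350°; it is 359° in the first minimum and 359° in the second minimum. Just one of the two ways over the top was computed.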